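The forecaster thought at once of a formyl carbon changing places. I start from the same drawing, `C=[C:3]1CC(=O)[CH:1]1[CH2:5][CH:9]=O`. It is a four-membered ring. C3 carries the exocyclic methylene. C1 sits next to the ring ketone and carries the side chain, C5 and then the aldehyde carbon C9. The product is `C=[C:3](CC(=O)[CH:1]=[CH2:5])[CH:9]=O`, an open chain.

I list what must happen. C3-C1 breaks, and that opens the ring. C9-C5 breaks, and that frees the aldehyde carbon from its chain. C3-C9 forms, so the aldehyde group ends up on C3. C1-C5 rises to a double bond, next to the ketone. The reacting atoms C1, C3, C9 and C5 close a ring of four atoms at the saddle point.

Now the forecast, before any number. The forecaster reasoned that two sigma bonds would have to stretch while C9 builds its new bond. It judged the aldehyde carbon a poor migrating group in a neutral closed-shell molecule, which should cost energy, but that premise is mistaken: formyl is a good migrating group in thermal sigmatropic shifts. The forecaster argued that the opening of the small ring would ease the stretching of the ring bond. It thought the carbonyl group on C9 could spread charge as the chain bond gives way. From these points the forecaster inferred a barrier of the kind it assumed usual for an acyl shift. For the geometry, it expected both breaking bonds to be stretched before the new bond could form. It expected the ring bond to be the longer of the two, since it thought that bond would give way first. With both breaking bonds partly gone and the new bond partly made, the forecaster pictured a central transition state.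

I go to the geometry. I take the ring bond as my starting point. The optimised reactant has a C3-C1 distance of 1.53 Å at the reactant end of the path. The saddle point has a C3-C1 distance of 2.05 Å at the transition state. On this length, the forecast of 2.10 Å for C3-C1 came out 0.05 Å too long, which counts as a hit.

Then the chain bond. It starts from a C9-C5 distance of 1.51 Å at the reactant end of the path. In the saddle-point structure I find a C9-C5 distance of 1.68 Å at the transition state. The forecast of 2.00 Å for C9-C5 came out 0.32 Å too long.

The new bond comes next. The calculation places a C3-C9 distance of 1.78 Å, and the path ends with a C3-C9 distance of 1.48 Å at the product end of the path.

Lengths are one measure. I want bond orders too, and I fix what they mean: the bond orders are of Wiberg's kind, in the IAO basis and the charges are IAO charges, at B3LYP-D3(BJ)/def2-SVP. For the ring bond, C3-C1 has covered 64% of the way to its product bond order at the transition state. For the new bond, C3-C9 has covered 59% of the way to its product bond order. For the chain bond, C9-C5 has covered 28% of the way to its product bond order. The guess that both breaking bonds would run ahead of the new bond does not hold for C9-C5. I set the two breaking bonds side by side: the bond order of C9-C5 at the transition state, 0.72, is larger than that of C3-C1, 0.35. The bond between C1 and C5 shows a C1-C5 bond order of 1.16 at the transition state. Over the whole set, the three forming and breaking bonds have made 51% of their change in bond order on average. Where the saddle point lies along the path is now the question: the blind forecast that the transition state would be central holds: this is a central transition state.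

How does the path run? The path has a single stage. Within it, along the path C9-C5 lags behind C3-C9.

Only the energy is left. The convention comes before the value: barriers are counted from the minimum at the reactant end of the path; unless something else is named they are given in electronic energy, in the gas phase, at M06-2X/def2-TZVP//B3LYP-D3(BJ)/def2-SVP. The two ends of the path are separated by a reaction energy of -6.2 kcal/mol in electronic energy between the minima at the two ends of the path at M06-2X/def2-TZVP//B3LYP-D3(BJ)/def2-SVP in the gas phase. The climb to the four-atom ring comes out as a barrier of 75.1 kcal/mol in electronic energy above the minimum at the reactant end of the path at M06-2X/def2-TZVP//B3LYP-D3(BJ)/def2-SVP in the gas phase. As to that height, the blind forecast of 38.0 kcal/mol for the barrier in electronic energy above the minimum at the reactant end of the path at M06-2X/def2-TZVP//B3LYP-D3(BJ)/def2-SVP in the gas phase came out 37.1 kcal/mol too low.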